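Let us read the bonds that change straight off the drawing: `C[C@H:7]1C[N:1]1[CH:4]=[O:6]>>[O+:6]#[C-:4].C[C:7]1=[N:1]C1.[H][H]`. On the left we have a three-membered ring of two carbons and a nitrogen, with a methyl group on one ring carbon and a formyl group on the nitrogen. On the right stand carbon monoxide, a three-membered cyclic imine and dihydrogen. H7-H4 forms; C4-H4, C7-H7 and N1-C4 break. For the far side of the path we keep in mind that the product end of the path is one complex in which the product molecules lie side by side.

In e, and in the order reactant end of the path, transition state, product end, the named atoms bear these IAO charges, at B3LYP-D3(BJ)/def2-SVP: O6 -0.43, -0.22, -0.17; C4 0.31, 0.22, 0.16; H4 0.09, 0.06, 0.01; H7 0.13, -0.03, -0.02; C7 0.00, 0.12, 0.18; N1 -0.25, -0.28, -0.28. H7 is the hydrogen on the ring carbon that also carries the methyl group, and among the named atoms H7 has become more negative by 0.16 e on the way to the transition state, more than any other. O6 is the oxygen of the formyl group, bonded to C4 alone, and the largest shift toward positive charge among the named atoms on the way to the transition state is O6's: 0.21 e. By the transition state the larger part of the shift in charge on the named atoms has taken place.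

The Wiberg bond orders (IAO basis, at B3LYP-D3(BJ)/def2-SVP) of the bonds that change, again at the reactant end of the path, the transition state and the product end: H7-H4 0.00, 0.60, 0.99; C4-H4 0.89, 0.28, 0.01; C7-H7 0.94, 0.28, 0.00; N1-C4 1.14, 0.47, 0.02; C4-O6 1.81, 2.29, 2.52; C7-N1 0.94, 1.45, 1.88. Over the bonds that form or break (H7-H4, C4-H4, C7-H7 and N1-C4), and not over those that only change their order, the synchronicity at the transition state comes to 0.95; at 1 all of them would have gone through the same share of their change in bond order. H7 starts on ring carbon C7 and ends in the dihydrogen molecule beside H4, the former formyl hydrogen. Added up over the changing bonds that end at one atom, the Wiberg orders at the reactant end of the path, at the transition state and at the product end come to: H7 (H7-H4 and C7-H7): 0.94, 0.88, 0.99, at the transition state neither lowest nor highest by as much as 0.10. For the departure of the formyl group as carbon monoxide, with its hydrogen paired to the ring hydrogen, the calculation gives a barrier in electronic energy above the minimum at the reactant end of the path at ωB97M-V/def2-TZVP//B3LYP-D3(BJ)/def2-SVP in the gas phase that comes to 82.8 kcal/mol.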